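`C/[C:7](=[N:6]/[OH:3])[C:5](N)=O`

Both reactants carry the same skeleton. C7 bears a methyl group, is double-bonded to N6 and is single-bonded to the amide carbon C5, which holds an amino group and a carbonyl oxygen. N6 carries O3. In the hydrogen member, `C/[C:7](=[N:6]/[OH:3])[C:5](N)=O`, a hydrogen sits on O3. In the hydroxy member, `C/[C:7](=[N:6]/[O:3]O)[C:5](N)=O`, a second oxygen with its hydrogen sits there, which gives a hydroperoxy group on N6. The changed group therefore stands directly on a reacting atom: O3 gives up one bond and takes on another.

Set beside the products, the drawn structures show what must change. C5-O3 forms, C5-C7 breaks and O3-N6 breaks, and the methyl-bearing C7 and N6 are left as the cyano group of `C[C:7]#[N:6]`. The other product is `N[C:5](=O)[OH:3]` for the hydrogen member and `N[C:5](=O)[O:3]O` for the hydroxy member. At the saddle point the reacting atoms C5, C7, N6 and O3 form a ring of four atoms.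

The forecaster pictured O3 in two roles, as the group that leaves N6 and as the atom that attacks C5. It reasoned that an oxygen bearing another oxygen would hold a developing negative charge more comfortably, so that O3-N6 should loosen more readily. The forecaster argued that neighbouring lone pairs should make O3 a more reactive nucleophile toward C5. It also thought that repulsion between the lone pairs of the two adjacent oxygens would weaken O3-N6 in the reactant itself. The forecaster expected the hydroxy member to have the lower barrier, by a moderate margin.

For the energies, the level is B3LYP-D3/TZVP in the gas phase and the energies are given in electronic energy, unless something else is named; a barrier is counted from the reactant as the data set optimised it on its own. The energies are the RGD1 data set's own, at B3LYP-D3/TZVP; the set assigned each saddle point to its reaction with a trained classifier and reports no path followed from any of them at a DFT level; bond orders and charges are ours, at B3LYP-D3(BJ)/def2-SVP on the data set's geometries. On the two barriers: the blind forecast that the hydroxy member would have the lower barrier holds: the barrier in electronic energy at B3LYP-D3/TZVP in the gas phase (above the reactant as the data set optimised it on its own) for the hydrogen member, 53.4 kcal/mol, is higher than that for the hydroxy member, 46.3 kcal/mol. The calculation finds that the barrier in electronic energy at B3LYP-D3/TZVP in the gas phase (above the reactant as the data set optimised it on its own) of the hydroxy member lies 7.1 kcal/mol below that of the hydrogen member. As to the size of that gap, the blind forecast of 3.0 kcal/mol for the gap by which the hydroxy member would lie below the other, both barriers taken in electronic energy at B3LYP-D3/TZVP in the gas phase (above the reactant as the data set optimised it on its own), came out 4.1 kcal/mol too small.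

The transition states are described by bond orders and charges: charges are IAO charges and bond orders are Wiberg bond orders in the IAO basis, at B3LYP-D3(BJ)/def2-SVP on the data set's geometries. The changed group stands on O3. The bond to ask about next is O3-N6, set against C5-C7. O3-N6 is further along than C5-C7 at the transition state of the hydrogen member, and O3-N6 is further along than C5-C7 at the transition state of the hydroxy member. For the new bond to C5, at the transition state of the hydrogen member, O3-N6 and C5-O3 are about equally far along, and at the transition state of the hydrogen member, C5-O3 is further along than C5-C7. Over the whole set of changing bonds, the transition state is central in both members, and the two members are about the same in the mean share of their change in bond order that the three forming and breaking bonds have made, the charge on C7 and the synchronicity, all at the transition state.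

The charges on the reacting atoms come next, with O3 as the atom that bears the changed group: the charge on O3 at the transition state of the hydroxy member, -0.23 e, is more positive than that at the transition state of the hydrogen member, -0.53 e. On its two partners, the charge on N6 at the transition state of the hydroxy member, -0.11 e, is more negative than that at the transition state of the hydrogen member, -0.08 e, and the charge on C5 at the transition state of the hydrogen member, 0.52 e, is more positive than that at the transition state of the hydroxy member, 0.49 e. For the product side, the reaction energy in electronic energy at B3LYP-D3/TZVP in the gas phase (between the molecules of the two sides, each as the data set optimised it on its own) for the hydroxy member, -31.2 kcal/mol, is lower than that for the hydrogen member, -28.9 kcal/mol.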